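Exam question: in the step `CC(=O)O[C@H:2]1[CH:8]=[N:3][CH2:7]1>>CC(=O)O/[CH:2]=[CH:8]/[N:3]=[CH2:7]`, which bonds change, what does the transition state look like, and how high is the barrier?

Answer: C2 carries the acetoxy group through its oxygen, along with one hydrogen. Its ring neighbours are C8, which bears one hydrogen and is double-bonded to N3, and C7, a methylene end that is singly bonded to N3. The ring as drawn has four atoms, and N3 carries no hydrogen. The acetoxy group therefore stands on one end of C2-C7, while the other end of that bond bears only hydrogens.

As drawn, from left to right, this step is a four-electron ring opening of a 1-azetine.

Comparing the two sides gives the list of changes. C2-C7 breaks. C2-C8 rises to a double bond, N3-C7 rises to a double bond, and C8-N3 drops to a single bond. The product is an open chain running from the acetoxy group through C2, C8 and N3 to the methylene end C7.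

The charges are IAO charges and the bond orders are of Wiberg's kind, in the IAO basis, at B3LYP-D3(BJ)/def2-SVP. Several questions remain open. How far has C2-C7 stretched at the transition state, and how far have the three other bonds moved? Do the two ends of the breaking bond take on or give up charge? Where between reactant and product does the transition state lie?

The calculation locates the transition state as a saddle point with a single imaginary frequency of 609i cm-1. The ring starts with a C2-C7 distance of 1.56 Å at the reactant end of the path and opens to a C2-C7 distance of 2.09 Å at the transition state. The breaking bond shows a C2-C7 bond order of 0.56, and C2-C7 has made 46% of its change in bond order. The three other bonds of the ring stand at a C2-C8 bond order of 1.29, an N3-C7 bond order of 1.34 and a C8-N3 bond order of 1.60.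

Now the charges on the two ends of the breaking bond. The reactant has 0.05 e on C2 at the reactant end of the path and -0.14 e on C7. The transition state has -0.01 e on C2 at the transition state and -0.14 e on C7.

As for its place between the two sides, the saddle point is central, and along the path the bonds change in one stage.

What remains is the height of the climb and the end of the step. Energies are given in free energy (harmonic, 1 M) at ωB97M-V/def2-TZVP//B3LYP-D3(BJ)/def2-SVP in the gas phase, unless something else is named, and a barrier is counted from the reactant at its lowest located minimum. The calculation gives a 30.3 kcal/mol barrier in free energy (harmonic, 1 M) above the reactant at its lowest located minimum at ωB97M-V/def2-TZVP//B3LYP-D3(BJ)/def2-SVP in the gas phase for this step. The open chain then lies at the end of the path, with a reaction energy of -5.9 kcal/mol in free energy (harmonic, 1 M) between the separate, relaxed molecules of the two sides at ωB97M-V/def2-TZVP//B3LYP-D3(BJ)/def2-SVP in the gas phase.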